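You asked me this: how high is the barrier when this ring gives up sulfur dioxide, and which of the quoted figures counts as the barrier?

Let us begin with the drawing, `O=[S@@:8]1[CH2:3][C:2](c2ccncc2)=[CH:5][CH2:1][O:6]1>>O=[S:8]=[O:6].c1cc([C:2](=[CH2:3])[CH:5]=[CH2:1])ccn1`. Read the left side atom by atom. S8 sits in a six-membered ring, carries an exocyclic oxygen, and is bonded to the ring oxygen O6 and to the methylene carbon C3. C3 is joined to C2, which bears the pyridine ring. C2 is double-bonded to C5, and C5 is joined to the second methylene carbon, C1, which is bonded to O6 and completes the ring.

Comparing the two sides, C3-S8 breaks and C1-O6 breaks. C2-C5 drops to a single bond, C3-C2 and C5-C1 each rise to a double bond, and O6-S8 rises to a double bond.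

The step drawn here, read from left to right, is a retro-hetero-Diels-Alder loss of sulfur dioxide from a sultine to a diene.

What might one anticipate from these structures alone? The forecaster reasoned that the pyridine ring on C2 would delocalize partial charge or radical character developing at C2 and C3 (mistakenly for C3, whose charge or radical character can spread to C5 but not into the pyridine ring), and that this would lower the barrier somewhat. It reasoned that the ring should also stabilize the product by conjugating with a full diene. The forecaster thought that sulfur dioxide would be a very stable leaving molecule. The forecaster judged that losing two bonds for one new pi bond and a strengthened sulfur-oxygen bond would still leave the electronic energy change uphill. The forecaster concluded with one estimate for the barrier and one for the reaction energy.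

One convention first: what follows is electronic energy at ωB97M-V/def2-TZVP on geometries from B3LYP-D3(BJ)/def2-SVP in the gas phase wherever nothing else is named, with each barrier counted from the reactant at its lowest located minimum. The climb from the ring to the saddle point is a barrier in electronic energy above the reactant at its lowest located minimum at ωB97M-V/def2-TZVP//B3LYP-D3(BJ)/def2-SVP in the gas phase that comes to 23.7 kcal/mol. The blind forecast of 27.0 kcal/mol for the barrier in electronic energy above the reactant at its lowest located minimum at ωB97M-V/def2-TZVP//B3LYP-D3(BJ)/def2-SVP in the gas phase was 3.3 kcal/mol too high.

This electronic figure is the first of several correct ones for one and the same saddle point, each a different kind of energy. Next in line comes a barrier in electronic energy with zero-point energy above the reactant at its lowest located minimum at ωB97M-V/def2-TZVP//B3LYP-D3(BJ)/def2-SVP in the gas phase that comes to 21.8 kcal/mol.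

The enthalpy of activation is the difference in enthalpy between the transition state and the reactant, which puts vibrational and thermal energy on top of the electronic energy. The calculation arrives at a barrier in enthalpy above the reactant at its lowest located minimum at ωB97M-V/def2-TZVP//B3LYP-D3(BJ)/def2-SVP in the gas phase that comes to 21.9 kcal/mol.

The free-energy count opens with a barrier in free energy (harmonic, 1 atm) above the reactant at its lowest located minimum at ωB97M-V/def2-TZVP//B3LYP-D3(BJ)/def2-SVP in the gas phase that comes to 21.8 kcal/mol. Changing its standard state brings us to a barrier in free energy (harmonic, 1 M) above the reactant at its lowest located minimum at ωB97M-V/def2-TZVP//B3LYP-D3(BJ)/def2-SVP in the gas phase that comes to 21.8 kcal/mol. In the low-mode treatment, the figure is a barrier in free energy (low modes after Grimme, 1 atm) above the reactant at its lowest located minimum at ωB97M-V/def2-TZVP//B3LYP-D3(BJ)/def2-SVP in the gas phase that comes to 21.7 kcal/mol. With that treatment and the other standard state, we arrive at a barrier in free energy (low modes after Grimme, 1 M) above the reactant at its lowest located minimum at ωB97M-V/def2-TZVP//B3LYP-D3(BJ)/def2-SVP in the gas phase that comes to 21.7 kcal/mol.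

Then there is the starting point of the count. Taking the minimum at the reactant end of the path as the zero yields a barrier in electronic energy above the minimum at the reactant end of the path at ωB97M-V/def2-TZVP//B3LYP-D3(BJ)/def2-SVP in the gas phase that comes to 23.7 kcal/mol.

Where does the step lead? The path ends on a reaction energy in electronic energy between the minima at the two ends of the path at ωB97M-V/def2-TZVP//B3LYP-D3(BJ)/def2-SVP in the gas phase that comes to 8.1 kcal/mol. The calculation also holds a reaction energy in electronic energy between the minima at the two ends of the path at B3LYP-D3(BJ)/def2-SVP in the gas phase that comes to 9.9 kcal/mol. The two sides show a reaction energy in electronic energy between the separate, relaxed molecules of the two sides at ωB97M-V/def2-TZVP//B3LYP-D3(BJ)/def2-SVP in the gas phase that comes to 9.9 kcal/mol. The blind forecast of 6.0 kcal/mol for the reaction energy in electronic energy between the separate, relaxed molecules of the two sides at ωB97M-V/def2-TZVP//B3LYP-D3(BJ)/def2-SVP in the gas phase was 3.9 kcal/mol too low.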